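Start with the bonds you have to make and break. Here is the step as drawn: `FC(F)[C:2]#[CH:5].C[B:6](Cl)[Cl:1]>>C[B:6](Cl)/[C:2](C(F)F)=[CH:5]\[Cl:1]`. C2-B6 forms, C5-Cl1 forms, and B6-Cl1 breaks: two bonds made and one lost. C2-C5, a triple bond on the left, is drawn double on the right. C2 carries the difluoromethyl group, and C5 is the alkyne end that bears hydrogen. The boron keeps its methyl group and its other chlorine. As drawn, from left to right, this step is a haloboration of an alkyne, boron and the halogen adding to one side over four centres.

So what is open? How high is the climb from the two separated molecules? And once you have a height, is it one number or several?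

Any answer needs a convention. Unless something else is named, an energy here is an electronic energy at ωB97M-V/def2-TZVP on geometries from B3LYP-D3(BJ)/def2-SVP in the gas phase and a barrier is counted from the separated molecules. The saddle point then carries a barrier of 19.2 kcal/mol at ωB97M-V/def2-TZVP//B3LYP-D3(BJ)/def2-SVP in the gas phase, in electronic energy, above the separated molecules.

Is that the barrier? It is one of several for the same saddle point. Walk through the kinds of energy with me. Zero-point energy takes you to a barrier of 19.9 kcal/mol at ωB97M-V/def2-TZVP//B3LYP-D3(BJ)/def2-SVP in the gas phase, in electronic energy with zero-point energy, above the separated molecules. Enthalpy comes next, with a barrier of 19.4 kcal/mol at ωB97M-V/def2-TZVP//B3LYP-D3(BJ)/def2-SVP in the gas phase, in enthalpy, above the separated molecules. With free energy you meet a barrier of 32.9 kcal/mol at ωB97M-V/def2-TZVP//B3LYP-D3(BJ)/def2-SVP in the gas phase, in free energy (harmonic, 1 atm), above the separated molecules. Change the treatment of the low modes and you have a barrier of 33.4 kcal/mol at ωB97M-V/def2-TZVP//B3LYP-D3(BJ)/def2-SVP in the gas phase, in free energy (low modes after Grimme, 1 atm), above the separated molecules.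

What about the standard state? A standard state is the fixed pressure or concentration at which every species is taken to stand when its free energy is quoted. Switch it, and the harmonic treatment gives a barrier of 31.1 kcal/mol at ωB97M-V/def2-TZVP//B3LYP-D3(BJ)/def2-SVP in the gas phase, in free energy (harmonic, 1 M), above the separated molecules. The low-mode treatment gives a barrier of 31.5 kcal/mol at ωB97M-V/def2-TZVP//B3LYP-D3(BJ)/def2-SVP in the gas phase, in free energy (low modes after Grimme, 1 M), above the separated molecules.

Now hold the geometries fixed and change the method. What do the other levels give? The barrier in electronic energy above the separated molecules in the gas phase, always with the saddle point and the minima on both sides as optimised at B3LYP-D3(BJ)/def2-SVP, comes to 14.9 kcal/mol at B3LYP-D3(BJ)/def2-SVP, 11.8 kcal/mol at PBE0-D3(BJ)/def2-SVP, 15.6 kcal/mol at PBE0-D3(BJ)/def2-TZVP, 17.2 kcal/mol at ωB97X-D/def2-SVP and 19.2 kcal/mol at ωB97M-V/def2-TZVP.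

Set each one against the level that made the geometries. Take the double-zeta hybrid result: from B3LYP-D3(BJ)/def2-SVP to PBE0-D3(BJ)/def2-SVP//B3LYP-D3(BJ)/def2-SVP the barrier, counted from the separated molecules, falls by 3.1 kcal/mol; both barriers are in electronic energy in the gas phase. Then comes the same functional with the triple-zeta basis: from B3LYP-D3(BJ)/def2-SVP to PBE0-D3(BJ)/def2-TZVP//B3LYP-D3(BJ)/def2-SVP the barrier, counted from the separated molecules, moves by 0.7 kcal/mol: the two values count as about the same; both barriers are in electronic energy in the gas phase. The remaining comparison is this one: from B3LYP-D3(BJ)/def2-SVP to ωB97X-D/def2-SVP//B3LYP-D3(BJ)/def2-SVP the barrier, counted from the separated molecules, rises by 2.3 kcal/mol; both barriers are in electronic energy in the gas phase.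

Where does the step lead? Boron ends on C2 and Cl1 on C5. The path shows a -17.0 kcal/mol reaction energy at B3LYP-D3(BJ)/def2-SVP in the gas phase, in electronic energy, between the minima at the two ends of the path. It also shows a -15.7 kcal/mol reaction energy at ωB97M-V/def2-TZVP//B3LYP-D3(BJ)/def2-SVP in the gas phase, in electronic energy, between the minima at the two ends of the path.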